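`C[B:5](C)[C@H:3]1[CH:1]=[CH:9][C:7](c2ccc(F)cc2)=[CH:4]1`

Let us begin with what the drawing gives us. The ring has five carbons. C3 carries one hydrogen and the dimethylboryl group, with B5 as the boron, and its ring neighbours are C1 and C4. C1 is double-bonded to C9, C4 is double-bonded to C7, and C7 bears the para-fluorophenyl group. We write the step on the board as drawn: `C[B:5](C)[C@H:3]1[CH:1]=[CH:9][C:7](c2ccc(F)cc2)=[CH:4]1>>C[B:5](C)[C@@H:1]1[CH:3]=[CH:4][C:7](c2ccc(F)cc2)=[CH:9]1`. As drawn, from left to right, this step is a [1,5]-sigmatropic shift of a boryl group around a cyclopentadiene ring. The two sides of this step are mirror images of one molecule, which a drawing without stereo marks does not show: the step is degenerate.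

We read the two sides against each other. The B5-C1 bond forms and the B5-C3 bond breaks. In the ring, C3-C4 rises to a double bond, C9-C7 rises to a double bond, C1-C9 drops to a single bond and C7-C4 drops to a single bond.

The saddle point and the minima on both sides are optimised at B3LYP-D3(BJ)/def2-SVP in the gas phase, and each further level here is a single point on those structures. How high is the barrier for this step? What does each level make of it, and what does each level give for the two sides?

Energies are given in electronic energy at B3LYP-D3(BJ)/def2-SVP in the gas phase, unless something else is named, and a barrier is counted from the reactant at its lowest located minimum. The calculation finds a barrier in electronic energy above the reactant at its lowest located minimum at B3LYP-D3(BJ)/def2-SVP in the gas phase that comes to 4.8 kcal/mol. For the two sides we have a reaction energy in electronic energy between the separate, relaxed molecules of the two sides at B3LYP-D3(BJ)/def2-SVP in the gas phase that comes to 0.0 kcal/mol. This is our reference for each shift we write up next.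

The first single point on these structures brings a barrier in electronic energy above the reactant at its lowest located minimum at M06-2X/def2-TZVP//B3LYP-D3(BJ)/def2-SVP in the gas phase that comes to 3.2 kcal/mol. For the two sides it brings a reaction energy in electronic energy between the separate, relaxed molecules of the two sides at M06-2X/def2-TZVP//B3LYP-D3(BJ)/def2-SVP in the gas phase that comes to 0.0 kcal/mol. Set against B3LYP-D3(BJ)/def2-SVP, M06-2X/def2-TZVP//B3LYP-D3(BJ)/def2-SVP lowers the barrier, counted from the reactant at its lowest located minimum, by 1.6 kcal/mol, both in electronic energy in the gas phase.

The next pair of levels shares a functional and differs in basis set. Its first member carries a barrier in electronic energy above the reactant at its lowest located minimum at PBE0-D3(BJ)/def2-SVP//B3LYP-D3(BJ)/def2-SVP in the gas phase that comes to 2.2 kcal/mol. Beside that barrier we note a reaction energy in electronic energy between the separate, relaxed molecules of the two sides at PBE0-D3(BJ)/def2-SVP//B3LYP-D3(BJ)/def2-SVP in the gas phase that comes to 0.0 kcal/mol. Set against B3LYP-D3(BJ)/def2-SVP, PBE0-D3(BJ)/def2-SVP//B3LYP-D3(BJ)/def2-SVP lowers the barrier, counted from the reactant at its lowest located minimum, by 2.6 kcal/mol, both in electronic energy in the gas phase. Its second member carries a barrier in electronic energy above the reactant at its lowest located minimum at PBE0-D3(BJ)/def2-TZVP//B3LYP-D3(BJ)/def2-SVP in the gas phase that comes to 2.9 kcal/mol. Beside that one we note a reaction energy in electronic energy between the separate, relaxed molecules of the two sides at PBE0-D3(BJ)/def2-TZVP//B3LYP-D3(BJ)/def2-SVP in the gas phase that comes to 0.0 kcal/mol. Set against B3LYP-D3(BJ)/def2-SVP, PBE0-D3(BJ)/def2-TZVP//B3LYP-D3(BJ)/def2-SVP lowers the barrier, counted from the reactant at its lowest located minimum, by 1.9 kcal/mol, both in electronic energy in the gas phase.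

The last pair is built the same way, with one functional on the same two basis sets. We start it with a barrier in electronic energy above the reactant at its lowest located minimum at ωB97X-D/def2-SVP//B3LYP-D3(BJ)/def2-SVP in the gas phase that comes to 3.9 kcal/mol. The two sides stand at a reaction energy in electronic energy between the separate, relaxed molecules of the two sides at ωB97X-D/def2-SVP//B3LYP-D3(BJ)/def2-SVP in the gas phase that comes to 0.0 kcal/mol. Set against B3LYP-D3(BJ)/def2-SVP, ωB97X-D/def2-SVP//B3LYP-D3(BJ)/def2-SVP moves the barrier, counted from the reactant at its lowest located minimum, by 0.9 kcal/mol, which counts as about the same, both in electronic energy in the gas phase. The final entry on the board is a barrier in electronic energy above the reactant at its lowest located minimum at ωB97X-D/def2-TZVP//B3LYP-D3(BJ)/def2-SVP in the gas phase that comes to 4.7 kcal/mol. With it goes a reaction energy in electronic energy between the separate, relaxed molecules of the two sides at ωB97X-D/def2-TZVP//B3LYP-D3(BJ)/def2-SVP in the gas phase that comes to 0.0 kcal/mol. Set against B3LYP-D3(BJ)/def2-SVP, ωB97X-D/def2-TZVP//B3LYP-D3(BJ)/def2-SVP moves the barrier, counted from the reactant at its lowest located minimum, by 0.1 kcal/mol, which counts as about the same, both in electronic energy in the gas phase.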